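Begin at the reactant end of the path, before any bond has started to change. The reaction as drawn, with labels on its reacting atoms, is `C[C@:4]12[C@@H](C(F)(F)F)[C@H](C=O)[C@H:3]([N:7]=[N:5]1)[N:6]=[N:9]2>>C[C:4]1=[N:5][N:7]=[CH:3][C@@H](C=O)[C@@H]1C(F)(F)F.[N:6]#[N:9]`. The step drawn here, read from left to right, is a retro-Diels-Alder loss of dinitrogen from the bicyclic adduct of an azine and an alkene.

Now look at the reactant, `C[C@:4]12[N:5]=[N:7][C@H:3]([N:6]=[N:9]1)[C@@H](C=O)[C@@H]2C(F)(F)F`. What do you have in front of you? You have two carbon atoms, C3 and C4, joined by three separate bridges of two atoms each. One bridge is made of N7 and N5, joined by a double bond, with N7 on C3 and N5 on C4. The second is made of N6 and N9, again joined by a double bond, with N6 on C3 and N9 on C4. The third is a pair of unlabelled saturated carbons, one bonded to C3 and the other to C4. Take any two bridges with C3 and C4 and you trace a ring of six atoms.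

What sits on the reacting atoms? C3 carries one hydrogen, and C4 carries a methyl group. The carbon next to C3 bears an aldehyde group, and the carbon next to C4 bears a trifluoromethyl group. Each of these two neighbouring carbons also carries one hydrogen.

Which bonds must break? There are two, C4-N9 and N6-C3, the single bonds that tie the bridge of N6 and N9 to the rest of the molecule. Once they are gone, N6 and N9 leave as dinitrogen, `[N:6]#[N:9]`. N9-N6 is drawn double in the reactant and triple in this product. Does any bond form between atoms that were apart? None does. The change in the remaining nitrogen bridge is a shift of bond orders: C4-N5 rises to a double bond, C3-N7 rises to a double bond, and N7-N5 drops to a single bond.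

What is left behind? You get `C[C:4]1=[N:5][N:7]=[CH:3][C@@H](C=O)[C@@H]1C(F)(F)F`, a ring of six atoms made of C4, N5, N7, C3 and the two unlabelled carbons. C4 keeps its methyl group and C3 keeps its hydrogen, while the aldehyde and trifluoromethyl groups stay on their carbons. One molecule goes in and two come out.

How far have C4-N9 and N6-C3 come at the saddle point, and where does this step stand among its like?

At B3LYP-D3(BJ)/def2-SVP in the gas phase: electronic energies, counted from the minimum at the reactant end of the path; a bond's progress is the share made of its change in Wiberg bond order between the path's two ends. This step's barrier is 9.1 kcal/mol and its reaction energy -35.1 kcal/mol. At the saddle point C4-N9 measures 1.83 Å (bond order 0.55) and N6-C3 measures 1.79 Å (bond order 0.59). On the mean the two breaking bonds have come 41% of their way at the saddle point; the 376 steps of its class computed alike show a median of 39%, eight of ten between 36% and 42%: this step lies at the upper edge of that span, within a point of its end. These steps split at their median reaction energy, -35.3 kcal/mol: the more downhill half has its saddle points at a median of 38%, the other half at 39%: within a point of each other: in this class the two halves do not part; this step is of the less downhill half. Three classes computed alike, in the order of their median reaction energies, each with that median and with the median of how far the bonds have come at its saddle points: this step's class, 376 steps: -35.3 kcal/mol, 39%; a transfer of two hydrogens from formic acid to a carbonyl group, drawn as one step, 198 steps: -17.6 kcal/mol, 42%; a [2,3]-sigmatropic rearrangement of a propargylic sulfenate to an allenyl sulfoxide, 78 steps: +4.1 kcal/mol, 50%. On a next step of this step's class allow for 3 points to either side of the class's median: eight of ten or more of its steps lie within that. At the more reliable ωB97M-V/def2-TZVP the median reaction energy for the [2,3]-sigmatropic rearrangement of a propargylic sulfenate to an allenyl sulfoxide would be about -4 kcal/mol in place of +4.1 kcal/mol, so over half of the steps counted for it are downhill, not uphill.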